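The reactant `C/[N:5]=[C:1](c1ccoc1)/[CH:7]=[C:8](/C)[O:3][C:2](C)=O` has a heteroatom at each end of the five-atom chain O3, C8, C7, C1, N5. O3 carries an acetyl group, whose carbonyl carbon is C2, and is bonded to C8, which also bears a methyl group. C8 is doubly bonded to C7, a carbon with one hydrogen. C7 is joined to C1, which bears a furan ring, attached through a ring carbon that does not touch the ring oxygen. C1 is doubly bonded to N5, and N5 bears a methyl group. One end of the molecule is an enol ester and the other an imine. The product is `C[N:5](/[C:1](c1ccoc1)=[CH:7]\[C:8](C)=[O:3])[C:2](C)=O`. The step drawn here, read from left to right, is a 1,5-shift of an acyl group from oxygen to nitrogen. C2 passes from O3 to N5: the N5-C2 bond forms and the O3-C2 bond breaks. C8-O3 rises to a double bond, and C8 is now the carbonyl carbon of a methyl ketone. C7-C8 drops to a single bond, while C1-C7 rises to a double bond. N5-C1 drops to a single bond. In the product, N5 is the nitrogen of an amide and carries three carbons: C1, C2 and its methyl group. C1 is an alkene carbon bearing both N5 and the furan ring, and its partner C7 is bonded to the ketone carbon C8. Every barrier here is an electronic energy at B3LYP-D3(BJ)/def2-SVP; every structure stays as optimised in the gas phase; a solvent model changes the energy alone; a barrier is counted from the reactant at its lowest located minimum. This step's barrier is 7.4 kcal/mol in the gas phase and 6.1 kcal/mol in a conductor-like polarizable continuum model of toluene; the shift with the change of medium is -1.3 kcal/mol. Looking at all 155 counted steps of this class, a median shift of -0.9 kcal/mol is found, and a span of -1.5 kcal/mol to -0.2 kcal/mol for eight of ten; this step, itself counted, lies within that span. Where a further step of this class comes in, the barrier in the conductor-like model of toluene is estimated as the one in the gas phase less 0.9 kcal/mol; that estimate has a margin of 0.7 kcal/mol (so far does the span reach from its median); no error of a continuum model is in that margin, only the spread of the shift; at 0.7 kcal/mol the margin is over half of the median's 0.9 kcal/mol: the rule says which way the barrier shifts rather than how far. For the step at hand, 7.4 kcal/mol less 0.9 kcal/mol gives 6.5 kcal/mol, beside 6.1 kcal/mol computed in the conductor-like model of toluene; the gap, 0.4 kcal/mol, lies inside the margin; with nothing taken off the gap would be 1.3 kcal/mol.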